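`COCC[S:2]C.C[C:4](=[O:8])[O:3][OH:6]`

Bonds to track: S2-O6 and H6-O8 to make, O6-H6 and O6-O3 to break, all in this reaction: `COCC[S:2]C.C[C:4](=[O:8])[O:3][OH:6]>>COCC[S@:2](C)=[O:6].C[C:4]([OH:8])=[O:3]`. The step drawn here, read from left to right, is an oxidation of a sulfide or thiophene at sulfur by a peracid.

The sulfide partner first. S2 is the one labelled atom in it, a thioether sulfur with two carbon neighbours: a methyl group on one side, and on the other a two-carbon chain that ends in a methoxy group. The methoxy oxygen stands two carbons away from S2, carries no label and takes part in no bond change as drawn. S2 has no formal charge and bears no oxygen at the start.

The peracid partner is peracetic acid. Reading along its chain: a methyl group on C4, C4 double-bonded to O8 and single-bonded to O3, O3 single-bonded to O6, and O6 bearing H6. The peroxide link is O6-O3, and H6 is the one hydrogen on oxygen in the molecule.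

Now the changes. O6 is the atom handed over: S2-O6 forms and O6-O3 breaks, so S2 takes on the oxygen from the outer end of the peroxide link. O6-H6 breaks as well and H6-O8 forms, so the hydrogen stays within the acid fragment but changes oxygen. Within that fragment O3-C4 rises to a double bond and C4-O8 drops to a single bond.

New in the products: S2 now bears O6 beside its methyl group and its chain, as a sulfoxide drawn with a defined configuration at sulfur, and the other product is acetic acid, with O3 as its carbonyl oxygen and the former H6 on O8.

In this class two molecules meet at the saddle point; level, geometries and harmonic frequencies: B3LYP-D3(BJ)/def2-SVP; ideal gases, 298.15 K, 1 atm each; barriers count from the separated molecules. The Gibbs free energy of activation is the electronic barrier plus the changes in zero-point energy and thermal enthalpy, plus the entropy term, which is minus the temperature times the change in entropy. In electronic energy 4.7 kcal/mol, in free energy 15.3 kcal/mol: this reaction's correction comes to +10.6 kcal/mol. The entropy term alone comes to +10.5 kcal/mol: at the saddle point two molecules move as one unit, and free motion has turned into vibration. In the 69 reactions counted for this class the median correction is +10.5 kcal/mol, four in five from +9.8 kcal/mol to +11.9 kcal/mol; here it lies inside that range. Among these reactions a correction of +10.5 kcal/mol brought the electronic barrier to the one in free energy, within a margin of 1.4 kcal/mol, in at least four cases in five. This reaction's own sum, 15.2 kcal/mol, misses the computed 15.3 kcal/mol by 0.1 kcal/mol: inside the margin.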